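Exam question: how far does the barrier of the step below differ from one level of theory to the next?

In `C/[N+:6]([O-:5])=[CH:3]/c1ccc(Cl)cc1`, C3 carries a hydrogen and a phenyl ring with chlorine at the para position. N6 carries a methyl group, is double-bonded to C3 and bears a formal positive charge, and O5, bonded to N6, bears a formal negative charge. In `Br[C:1]#[CH:8]`, C1 carries the bromine, C8 carries a hydrogen, and a triple bond joins the two carbons. The whole step as drawn is `C/[N+:6]([O-:5])=[CH:3]/c1ccc(Cl)cc1.Br[C:1]#[CH:8]>>C[N:6]1[O:5][C:1](Br)=[CH:8][C@@H:3]1c1ccc(Cl)cc1`. As drawn, from left to right, this step is a 1,3-dipolar cycloaddition of a nitrone to an alkyne. Two bonds form, C3-C8 and O5-C1, C3-N6 drops to a single bond, and C1-C8 drops to a double bond. At the saddle point the reacting atoms form a ring of five atoms.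

The saddle point and the minima on both sides were optimised at B3LYP-D3(BJ)/def2-SVP in the gas phase, and every other level is a single point on those geometries. What does each of the other levels do to the barrier, and how high is the barrier at each of them? What reaction energy does each level give?

Unless the sentence names something else, read every energy as electronic energy at B3LYP-D3(BJ)/def2-SVP in the gas phase and every barrier as measured from the separated molecules.

Begin with the two levels that share one basis set. Set against B3LYP-D3(BJ)/def2-SVP, B3LYP/6-31G(d)//B3LYP-D3(BJ)/def2-SVP raises the barrier, counted from the separated molecules, by 6.6 kcal/mol; both barriers are in electronic energy in the gas phase. Set against B3LYP-D3(BJ)/def2-SVP, M06-2X/6-31G(d)//B3LYP-D3(BJ)/def2-SVP raises the barrier, counted from the separated molecules, by 1.2 kcal/mol; both barriers are in electronic energy in the gas phase.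

The next pair uses the basis set of the geometry's own level. Set against B3LYP-D3(BJ)/def2-SVP, PBE0-D3(BJ)/def2-SVP//B3LYP-D3(BJ)/def2-SVP moves the barrier, counted from the separated molecules, by 1.0 kcal/mol: the two values count as about the same; both barriers are in electronic energy in the gas phase. Set against B3LYP-D3(BJ)/def2-SVP, ωB97X-D/def2-SVP//B3LYP-D3(BJ)/def2-SVP raises the barrier, counted from the separated molecules, by 2.7 kcal/mol; both barriers are in electronic energy in the gas phase.

One level remains, with a basis set of its own. Set against B3LYP-D3(BJ)/def2-SVP, ωB97M-V/def2-TZVP//B3LYP-D3(BJ)/def2-SVP raises the barrier, counted from the separated molecules, by 3.8 kcal/mol; both barriers are in electronic energy in the gas phase.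

Now the barriers themselves, in the same order of levels. The reference for every shift is a 10.7 kcal/mol barrier at B3LYP-D3(BJ)/def2-SVP in the gas phase, in electronic energy, above the separated molecules. The first of the pair that shares one basis set shows a 17.3 kcal/mol barrier at B3LYP/6-31G(d)//B3LYP-D3(BJ)/def2-SVP in the gas phase, in electronic energy, above the separated molecules. Its partner shows an 11.9 kcal/mol barrier at M06-2X/6-31G(d)//B3LYP-D3(BJ)/def2-SVP in the gas phase, in electronic energy, above the separated molecules. The next pair opens with a 9.7 kcal/mol barrier at PBE0-D3(BJ)/def2-SVP//B3LYP-D3(BJ)/def2-SVP in the gas phase, in electronic energy, above the separated molecules. Its second member shows a 13.4 kcal/mol barrier at ωB97X-D/def2-SVP//B3LYP-D3(BJ)/def2-SVP in the gas phase, in electronic energy, above the separated molecules. The series closes with a 14.5 kcal/mol barrier at ωB97M-V/def2-TZVP//B3LYP-D3(BJ)/def2-SVP in the gas phase, in electronic energy, above the separated molecules.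

Now the reaction energies, again level by level. The calculation opens with a reaction energy of -47.1 kcal/mol at B3LYP-D3(BJ)/def2-SVP in the gas phase, in electronic energy, between the separate, relaxed molecules of the two sides. Then come a reaction energy of -44.0 kcal/mol at B3LYP/6-31G(d)//B3LYP-D3(BJ)/def2-SVP in the gas phase, in electronic energy, between the separate, relaxed molecules of the two sides and a reaction energy of -54.7 kcal/mol at M06-2X/6-31G(d)//B3LYP-D3(BJ)/def2-SVP in the gas phase, in electronic energy, between the separate, relaxed molecules of the two sides. The next pair brings a reaction energy of -54.3 kcal/mol at PBE0-D3(BJ)/def2-SVP//B3LYP-D3(BJ)/def2-SVP in the gas phase, in electronic energy, between the separate, relaxed molecules of the two sides and a reaction energy of -53.1 kcal/mol at ωB97X-D/def2-SVP//B3LYP-D3(BJ)/def2-SVP in the gas phase, in electronic energy, between the separate, relaxed molecules of the two sides. The series closes with a reaction energy of -50.6 kcal/mol at ωB97M-V/def2-TZVP//B3LYP-D3(BJ)/def2-SVP in the gas phase, in electronic energy, between the separate, relaxed molecules of the two sides.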